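The rings first. Case A is `[c:7]1(-[c:8]2[cH:3]ccc[c:9]2[NH2:6])[n:4]ccc2C(C(OC)=C(N)C([c:1]21)=[O:2])=O`: a pyridine ring fused to a quinone ring, with a benzene ring hanging off the pyridine ring through the single bond C7-C8. The quinone ring carries a methoxy group and an amino group on its far edge, and its carbonyl oxygen O2 sits on the carbon attached to C1. Case B is `c1cc(F)ccc1-c1c2[c:14]([O:15]S(=O)(=O)CC2)[n:13](-[c:11]2[c:16](F)ccc[cH:10]2)[n:17]1`: a pyrazole ring fused at C14 to a ring holding a sulfonyl group and O15, with a benzene ring attached through the single bond N13-C11. The pyrazole ring also bears a fluorophenyl group on the carbon next to N17. The source of the energies and coordinates is a neural network potential, OrbMol v2. Each drawing gets read the same way here: find the axis, list the neighbours on both sides, then follow the numbers. In each the step is a rotation about the bond linking two aromatic rings, through the plane. What is alike: each axis links a ring holding nitrogen to a benzene ring, and the ring holding nitrogen belongs to a fused pair. What differs: the axis of case A runs carbon to carbon from a pyridine ring, while that of case B leaves a pyrazole ring from one of its nitrogens. On the fused side, case A has a carbonyl oxygen one atom out from C1, and case B has O15 bonded directly to C14.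

Now case A, atom by atom. Next to the axis of case A, C1 belongs to a fused ring, N4 is bare, C9 bears an amino group and C3 bears a hydrogen. At the transition state C1 of case A faces C3 and N4 faces C9. Follow the rings through the turn. The angle between the two ring planes of case A reads 18° in the transition structure, against about 50° in the form it leaves and about 50° in the form it reaches. Where C1 of case A passes C3, the nearest approach is O2···H3 at 1.95 Å. C9-N6 of case A turns as well on the way. Counting starts at the starting form, with gas-phase electronic energy. The turn passes through a saddle point 11.3 kcal/mol above the start for case A. One starting conformer of each molecule was followed. The end of case A lies at 0.4 kcal/mol against the start, which counts as level. The potential was fitted to ωB97M-V in def2-TZVPD.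

Case B runs through the same steps with its own atoms. Around N13-C11 of case B, N17 is bare, C14 belongs to a fused ring, C10 bears a hydrogen and C16 bears a fluorine. In the flat form of case B C14 lines up with C10, and N17 with C16. The twist of one ring against the other of case B goes from about 60° in the form it leaves to 1° in the transition state and to about 60° in the form it reaches. Where C14 of case B passes C10, O15···H10 closes to 2.11 Å at the transition state. Getting across takes a climb of 5.0 kcal/mol to the saddle point for case B. The end minus the start of case B comes to 0.7 kcal/mol, and the two count as level. One way over the top was located in each molecule, and others may exist. The pair of barriers comes next, with both drawings still in view. The molecules differ in more than the groups beside the axis. Away from the axis, case A carries its methoxy group, its amino group and the quinone carbonyls, and case B carries its sulfonyl group and the fluorophenyl group on the pyrazole ring. Case A has the higher barrier, 6.3 kcal/mol above that of case B.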